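What the forecaster could see was the drawn reaction, the list of bonds that change, the level of theory, the medium and the boat shape asked for; what it could not see was any number from the calculation. The reactant is `N#Cc1ccc(/[CH:8]=[CH:2]/[O:9][CH2:5][CH:4]=[CH2:3])cc1`, an allyl vinyl ether whose vinyl carbon C8 bears a benzene ring with a cyano group in the para position. The product is `N#Cc1ccc([C@H:8]([CH2:3][CH:4]=[CH2:5])[CH:2]=[O:9])cc1`, an aldehyde. Between the two drawings, C8-C3 forms and O9-C5 breaks. C2-O9 rises to a double bond, and C8-C2 drops to a single bond. In the allyl part, C5-C4 rises to a double bond, and C4-C3 drops to a single bond. The six atoms C8, C2, O9, C5, C4 and C3 are the ones that have to come into a ring for this to happen in one step.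

From these structures the forecaster reasoned toward the geometry. It reasoned that the link between the aryl ring and the vinyl double bond would have to be given up in part as C8 takes on its new bond. The forecaster thought that the cyano-bearing ring would stabilise negative character building up on the vinyl end as the carbon-oxygen bond gives way. The forecaster argued that the boat arrangement and the sacrificed conjugation would push the forming carbon-carbon bond outward relative to a chair. For the barrier, the forecaster assumed a chair value for the parent rearrangement as its base, and it reasoned that the boat should cost a further increment on top of that. As to the position of the saddle point, the forecaster pictured a geometry roughly midway between the two ends.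

The calculation locates a saddle point whose reacting atoms form a ring of six atoms in a boat shape, with a single imaginary frequency of 363i cm-1. The forming bond comes out as C8-C3 measuring 2.46 Å at the transition state, against C8-C3 measuring 1.53 Å at the product end of the path. On this distance, the blind forecast of 2.25 Å for C8-C3 at the transition state is 0.21 Å shorter than the calculated value. For the ether bond the optimised structures have O9-C5 measuring 1.43 Å at the reactant end of the path and O9-C5 measuring 2.03 Å at the transition state. The forecast of 1.95 Å for O9-C5 is 0.08 Å shorter than the calculated value and counts as a hit.

Distances alone leave open how far each bond has changed electronically. A convention is needed here: bond orders are Wiberg bond orders in the IAO basis and charges are IAO charges, at B3LYP-D3(BJ)/def2-SVP. At the saddle point the calculation finds C8-C3 with a bond order of 0.25 at the transition state and O9-C5 with a bond order of 0.35. Expressed as progress, C8-C3 has made 25% of its change in bond order, while O9-C5 has made 63% of its change in bond order. The four bonds that only change their order appear as C2-O9 with a bond order of 1.48, C5-C4 with a bond order of 1.42 and C8-C2 with a bond order of 1.41, joined by C4-C3 with a bond order of 1.55. The motion along the imaginary mode is shared in this way: O9-C5 makes up 63% of the stretching of the two forming and breaking bonds in the imaginary mode. Over both bonds, the two forming and breaking bonds have made 44% of their change in bond order on average at the transition state. Where the saddle point lies between the two minima is the question these figures lead to, and the blind forecast that the transition state would be central holds: the saddle point is central.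

The charges on the oxygen can be set side by side: the analysis assigns a charge of -0.31 e on O9 at the reactant end of the path and a charge of -0.41 e on O9 at the transition state. For the methylene carbon it leaves, the values are a charge of -0.04 e on C5 at the reactant end of the path and a charge of -0.13 e on C5 at the transition state.

There remain the energies, and their convention comes first: unless something else is named, an energy here is an electronic energy at ωB97M-V/def2-TZVP on geometries from B3LYP-D3(BJ)/def2-SVP in the gas phase, and a barrier is counted from the minimum at the reactant end of the path. The rearrangement to the aldehyde has a -13.9 kcal/mol reaction energy in electronic energy between the minima at the two ends of the path at ωB97M-V/def2-TZVP//B3LYP-D3(BJ)/def2-SVP in the gas phase. The surroundings of the molecule were also varied: going from the gas phase to a conductor-like polarizable continuum model of acetonitrile at B3LYP-D3(BJ)/def2-SVP, in electronic energy, lowers the barrier, counted from the reactant at its lowest located minimum, by 1.2 kcal/mol. The climb itself was evaluated with several functionals and basis sets on one set of geometries: on the geometries optimised at B3LYP-D3(BJ)/def2-SVP, the saddle point's and those of the minima on both sides, the barrier in electronic energy above the minimum at the reactant end of the path in the gas phase comes to 29.9 kcal/mol at B3LYP-D3(BJ)/def2-SVP, 34.6 kcal/mol at ωB97X-D/6-311+G(d,p), 37.4 kcal/mol at ωB97X-D/def2-SVP, 35.8 kcal/mol at ωB97X-D/def2-TZVP and 36.0 kcal/mol at ωB97M-V/def2-TZVP. With respect to that final figure, the blind forecast of 37.0 kcal/mol for the barrier in electronic energy above the minimum at the reactant end of the path at ωB97M-V/def2-TZVP//B3LYP-D3(BJ)/def2-SVP in the gas phase lies 1.0 kcal/mol over the calculated value and counts as a hit.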